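The first thing a forecaster would notice in `COC(=O)[N-:9][N+:2](C)=[CH2:7].OC[C:4]#[CH:5]>>COC(=O)[N:9]1[N:2](C)[CH2:7][C:4](CO)=[CH:5]1` is a three-atom unit that runs from the anionic nitrogen N9 through the positively charged, methylated nitrogen N2 to the methylene carbon C7. As drawn, from left to right, this step is a 1,3-dipolar cycloaddition of an azomethine imine to an alkyne. Partner A is `[CH2:7]=[N+:2](C)[N-:9]C(=O)OC`, which bears N2, C7 and N9, and partner B is `[CH:5]#[C:4]CO`, which bears C4 and C5.

As drawn, N9 carries a formal negative charge and a methoxycarbonyl group, while N2 carries a formal positive charge and a methyl group. C7 is doubly bonded to N2. In partner B the triple bond joins C4, which bears the hydroxymethyl group, to the terminal carbon C5, which bears a hydrogen atom. Two bonds form in the step as drawn, C7-C4 and N9-C5. C7-N2 drops to a single bond. C4-C5 is a triple bond on the left of the arrow and a double bond on the right. The product, `COC(=O)N1C=C(CO)CN1C`, contains a five-membered ring.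

The forecaster reasoned that the methoxycarbonyl group would pull electron density from N9 and temper the nucleophilicity of that nitrogen. It judged the hydroxymethyl group on C4 to be a weak donor and close to electronically neutral. The forecaster thought of the alkyne as unactivated and expected an interaction without strong polarization. From these considerations it guessed a value for the barrier above the complex of the two partners.

The forecaster argued that the two new bonds should differ in their progress. It reasoned that C7 should be the electrophilic end of the dipole and, probably mistakenly, that C4 should be the more nucleophilic alkyne carbon (in such an alkyne that is usually the terminal carbon, here C5). C7-C4 would then be the more advanced bond at the transition state. N9-C5 was expected to trail it and to have the longer distance, since it would join a delocalized nitrogen to the terminal alkyne carbon. The forecaster pictured an alkyne that had begun to bend and a dipole partway to pyramidalization. It concluded that the transition state would sit in the middle of the path.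

The opening question for the calculation is how high the step stands above the complex of the two partners. Now the calculation: what follows is enthalpy at ωB97M-V/def2-TZVP on geometries from B3LYP-D3(BJ)/def2-SVP in the gas phase, with each barrier counted from the complex of the two partners, wherever nothing else is named. The barrier in enthalpy above the complex of the two partners in the gas phase, always with the saddle point and the minima on both sides as optimised at B3LYP-D3(BJ)/def2-SVP, comes to 16.8 kcal/mol at B3LYP-D3(BJ)/def2-SVP, 16.2 kcal/mol at B3LYP/6-31G(d), 16.1 kcal/mol at M06-2X/6-311+G(d,p), 17.1 kcal/mol at M06-2X/6-31G(d) and 16.5 kcal/mol at ωB97M-V/def2-TZVP. On the height of the step, the blind forecast of 15.0 kcal/mol for the barrier in enthalpy above the complex of the two partners at ωB97M-V/def2-TZVP//B3LYP-D3(BJ)/def2-SVP in the gas phase lies 1.5 kcal/mol under the calculated value and counts as a hit. For the step as a whole the calculation assigns a reaction energy of -53.9 kcal/mol in enthalpy between the minima at the two ends of the path at ωB97M-V/def2-TZVP//B3LYP-D3(BJ)/def2-SVP in the gas phase.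

The geometry comes next, with the two new bonds taken one at a time. The optimised saddle point has C7-C4 at 2.34 Å at the transition state. The forecast of 2.22 Å for C7-C4 is 0.12 Å shorter than the calculated value and counts as a hit. The same structure has N9-C5 at 2.22 Å. The forecast of 2.40 Å for N9-C5 is 0.18 Å longer than the calculated value. The guess that N9-C5 would be the longer of the two forming bonds does not hold. The path closes with C7-C4 at 1.51 Å at the product end of the path and N9-C5 at 1.40 Å.

What does it cost to bring each partner into the geometry of the saddle point? The calculation sets down an electronic distortion energy of partner A of 7.9 kcal/mol at B3LYP-D3(BJ)/def2-SVP in the gas phase and an electronic distortion energy of partner B of 6.6 kcal/mol at B3LYP-D3(BJ)/def2-SVP in the gas phase. Opposite these distortions stands an electronic interaction energy of -13.6 kcal/mol between the two distorted partners at the transition state at B3LYP-D3(BJ)/def2-SVP in the gas phase.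

How far have the bonds come at this point? Charges are IAO charges and bond orders are Wiberg bond orders in the IAO basis, at B3LYP-D3(BJ)/def2-SVP. The saddle point carries a bond order of 0.26 for C7-C4 at the transition state and a bond order of 0.26 for N9-C5. The bonds inherited from the two partners stand at a bond order of 1.45 for C7-N2 and a bond order of 2.54 for C4-C5. C7-C4 has made 26% of its change in bond order, and N9-C5 has made 24% of its change in bond order. The two forming bonds have made 25% of their change in bond order on average. Computed for the same structure is a synchronicity of 0.98 at the transition state. At the transition state, C7-C4 and N9-C5 are about equally far along, and along the path the bonds change in one stage. As to where the saddle point stands on the path, the blind forecast that the transition state would be central does not hold: the saddle point is early.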